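`COc1ccc([C:1]2=[CH:2][CH2:5][C:9](=O)[O:3][CH2:8]2)cc1`

Notes to self on the lactone-free way of saying this: keep the structures in front of me. Two bonds have to break, C5-C9 and C8-O3, and none is marked as forming. The rest is a change of order: C5-C2 rises to a double bond, C1-C8 rises to a double bond, O3-C9 rises to a double bond, and C2-C1 drops to a single bond.

The reactant `COc1ccc([C:1]2=[CH:2][CH2:5][C:9](=O)[O:3][CH2:8]2)cc1` is a six-membered ring holding one ring oxygen, with the ester group inside the ring and the methoxyphenyl group on a ring carbon. Going round: C1 carries the aryl group and is double-bonded to C2, C2 is joined to C5, C5 to the carbonyl carbon C9, C9 to O3, O3 to C8, and C8 back to C1. The products are the diene `C=CC(=C)c1ccc(OC)cc1` and `O=C=O`.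

The step drawn here, read from left to right, is a retro-hetero-Diels-Alder loss of carbon dioxide from a 3,6-dihydro-2-pyranone to a diene.

How high is the saddle point? And which number do I mean when I write down "the barrier", given that one saddle point can be quoted in several kinds of energy and from more than one zero?

What follows is electronic energy at ωB97M-V/def2-TZVP on geometries from B3LYP-D3(BJ)/def2-SVP in the gas phase wherever nothing else is named, with each barrier counted from the reactant at its lowest located minimum.

Bare electronic energy comes first: the saddle point between the ring and the two products stands at a 46.2 kcal/mol barrier in electronic energy above the reactant at its lowest located minimum at ωB97M-V/def2-TZVP//B3LYP-D3(BJ)/def2-SVP in the gas phase.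

Next rung, zero-point energy, where the saddle point has a 43.6 kcal/mol barrier in electronic energy with zero-point energy above the reactant at its lowest located minimum at ωB97M-V/def2-TZVP//B3LYP-D3(BJ)/def2-SVP in the gas phase. As a correction on its own, going from electronic energy to electronic energy with zero-point energy at B3LYP-D3(BJ)/def2-SVP in the gas phase lowers the barrier, counted from the reactant at its lowest located minimum, by 2.6 kcal/mol.

Enthalpy is the next rung, and here the calculation has a 43.7 kcal/mol barrier in enthalpy above the reactant at its lowest located minimum at ωB97M-V/def2-TZVP//B3LYP-D3(BJ)/def2-SVP in the gas phase. For the enthalpy correction, going from electronic energy to enthalpy at B3LYP-D3(BJ)/def2-SVP in the gas phase lowers the barrier, counted from the reactant at its lowest located minimum, by 2.5 kcal/mol.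

Then free energy with every vibration harmonic, which comes to a 43.7 kcal/mol barrier in free energy (harmonic, 1 atm) above the reactant at its lowest located minimum at ωB97M-V/def2-TZVP//B3LYP-D3(BJ)/def2-SVP in the gas phase. On the correction, going from electronic energy to free energy (harmonic, 1 atm) at B3LYP-D3(BJ)/def2-SVP in the gas phase lowers the barrier, counted from the reactant at its lowest located minimum, by 2.5 kcal/mol.

The treatment of low modes after Grimme gives each vibration an entropy between that of a harmonic oscillator and that of a free rotor, the softer the vibration the closer to the rotor, while zero-point energy and enthalpy stay harmonic. With that treatment the saddle point stands at a 43.7 kcal/mol barrier in free energy (low modes after Grimme, 1 atm) above the reactant at its lowest located minimum at ωB97M-V/def2-TZVP//B3LYP-D3(BJ)/def2-SVP in the gas phase. For this correction, going from electronic energy to free energy (low modes after Grimme, 1 atm) at B3LYP-D3(BJ)/def2-SVP in the gas phase lowers the barrier, counted from the reactant at its lowest located minimum, by 2.6 kcal/mol.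

The standard state is the remaining choice in the kind of energy. The molar standard state with harmonic modes gives a 43.7 kcal/mol barrier in free energy (harmonic, 1 M) above the reactant at its lowest located minimum at ωB97M-V/def2-TZVP//B3LYP-D3(BJ)/def2-SVP in the gas phase. With the low modes treated after Grimme, the same standard state gives a 43.7 kcal/mol barrier in free energy (low modes after Grimme, 1 M) above the reactant at its lowest located minimum at ωB97M-V/def2-TZVP//B3LYP-D3(BJ)/def2-SVP in the gas phase.

Now the zero. The reactant is a single molecule. Every count up to here starts from the reactant at its lowest located minimum. The path itself ends, on the reactant side, in a minimum of its own, and that makes a second starting point. Back in electronic energy, the saddle point has a 46.5 kcal/mol barrier in electronic energy above the minimum at the reactant end of the path at ωB97M-V/def2-TZVP//B3LYP-D3(BJ)/def2-SVP in the gas phase.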